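We start with what stands on the board. On the left we draw `C=[N:5][NH:2]C`: N5 carries a methylene end through its double bond, N2 carries a methyl group and a hydrogen, and a single bond, N2-N5, joins the two nitrogens. Beside it we draw `N/[CH:3]=[CH:7]\O`: C3 bears an amino group, C7 bears a hydroxyl group, and a double bond joins the two carbons. Now we look across the arrow at `C=[N:5][CH:7](O)[CH:3](N)[NH:2]C`. The methylene end stays on N5, and the amino and hydroxyl groups stay on their carbons. N2-C3 forms, N5-C7 forms, N2-N5 breaks, and C7-C3 drops to a single bond.

At the saddle point the reacting atoms form a ring of four atoms. We have that saddle point and the minima on both sides as optimised at B3LYP-D3(BJ)/def2-SVP; every other level is a single point on those same geometries. What does a change of level do to this one barrier? In which direction does each shift go, and by how much? And how high is the barrier at each level?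

Before we write any energy on the board, we fix the convention: barriers are counted from the separated molecules; unless something else is named they are given in electronic energy, in the gas phase, at B3LYP-D3(BJ)/def2-SVP. We begin with the dispersion term of the geometry's own level: at B3LYP-D3(BJ)/def2-SVP, in electronic energy, the D3(BJ) dispersion term lowers the barrier, counted from the separated molecules, by 6.1 kcal/mol. Next we take a different functional with a different basis set. Set against B3LYP-D3(BJ)/def2-SVP, ωB97M-V/def2-TZVP//B3LYP-D3(BJ)/def2-SVP raises the barrier, counted from the separated molecules, by 3.4 kcal/mol, both in electronic energy in the gas phase. With the shifts on the board, we turn to the barriers themselves, in the same order of levels. Keeping the structures of the saddle point and of the minima on both sides as B3LYP-D3(BJ)/def2-SVP gave them, the barrier in electronic energy above the separated molecules in the gas phase is 55.6 kcal/mol at B3LYP-D3(BJ)/def2-SVP, 61.7 kcal/mol at B3LYP/def2-SVP and 59.0 kcal/mol at ωB97M-V/def2-TZVP.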